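The forecaster could see the drawn structures, the list of bonds that change, and the method that was to be used. It could see no energy, no distance and no bond order from the calculation.

What do the structures say? The reactant is `C=[C:3]([CH:1]=O)[C:6](C)(C)[CH3:5]`. Its carbon C3 carries a methylene end, the aldehyde carbon C1 and the quaternary carbon C6, and C6 bears three methyl groups, one of them C5. The products are `C=[C:3]=[C:6](C)C` and `O=[CH:1][CH3:5]`. To get from one side to the other, C5-C1 forms, C6-C5 breaks and C3-C1 breaks. The reacting atoms C1, C3, C6 and C5 make a ring of four atoms at the transition state.

How high should the barrier be? The forecaster reasoned that a saturated methyl group shifting across four carbon centres would find poor orbital overlap. It thought that no lone pair of a heteroatom would help the shift. The forecaster judged the driving force to be moderate, so it expected the products to give the transition state scant assistance. It expected some compensation from the new unsaturation, and it thought the enal carbon might accept the methyl group somewhat more readily. The forecaster concluded that the barrier would still lie outside the range of easy pericyclic steps.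

How long should the breaking bonds be? The forecaster reasoned that the methyl group would have to be largely detached from C6 before it could reach C1. It thought that C3-C1 should loosen as well, since the allene would have to develop. Both breaking bonds were therefore expected to be clearly stretched.

Where on the path should the transition state lie? The forecaster pictured all bonds at a middle stage of their change, and it assumed a reaction energy near zero. From this it expected a central transition state.

Now to the optimised saddle point, which has a single imaginary frequency of 636i cm-1. The methyl carbon starts from a C6-C5 distance of 1.54 Å at the reactant end of the path. At the saddle point the structure shows a C6-C5 distance of 2.44 Å at the transition state. The forecast of 2.10 Å for C6-C5 came out 0.34 Å too short.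

What of the bond between the aldehyde carbon and the alkene carbon? The reactant minimum has a C3-C1 distance of 1.49 Å at the reactant end of the path. The saddle point keeps a C3-C1 distance of 1.53 Å at the transition state. On this distance, the forecast of 2.15 Å for C3-C1 came out 0.62 Å too long.

The new bond completes the ring. The calculation finds a C5-C1 distance of 1.94 Å, against a C5-C1 distance of 1.50 Å at the product end of the path. In the vibration that carries the system over the saddle point, C5-C1 makes up 86% of the stretching of the three forming and breaking bonds in the imaginary mode.

How high is the climb? A word on conventions is needed here: what follows is electronic energy at ωB97M-V/def2-TZVP on geometries from B3LYP-D3(BJ)/def2-SVP in the gas phase wherever nothing else is named, with each barrier counted from the minimum at the reactant end of the path. The computed path has a 94.7 kcal/mol barrier in electronic energy above the minimum at the reactant end of the path at ωB97M-V/def2-TZVP//B3LYP-D3(BJ)/def2-SVP in the gas phase. As to this height, the blind forecast of 62.0 kcal/mol for the barrier in electronic energy above the minimum at the reactant end of the path at ωB97M-V/def2-TZVP//B3LYP-D3(BJ)/def2-SVP in the gas phase came out 32.7 kcal/mol too low. The two product molecules close the path with a reaction energy in electronic energy between the minima at the two ends of the path at ωB97M-V/def2-TZVP//B3LYP-D3(BJ)/def2-SVP in the gas phase that comes to 30.7 kcal/mol. At this level, the reaction energy lies above the near-zero value that the forecaster assumed.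

How far have the bonds come at the top? For what follows, by bond order is meant the Wiberg bond order in the IAO basis, by charge the IAO charge, at B3LYP-D3(BJ)/def2-SVP. Bond by bond, C6-C5 has made 75% of its change in bond order at the transition state, C5-C1 has made 54% of its change in bond order, and C3-C1 has made 15% of its change in bond order. Over the whole ring, the three forming and breaking bonds have made 48% of their change in bond order on average. Concerning the place of the saddle point on the path, the blind forecast that the transition state would be central holds: the transition state is central.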